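In `CC/[CH:5]=[CH:9]/[CH:1]=[CH2:6].C=CC(=O)[CH:7]=[CH2:3]>>C=CC(=O)[C@H:7]1[C@@H:5](CC)[CH:9]=[CH:1][CH2:6][CH2:3]1`, an ethyl group sits on C5, one end of the diene, while the other end, C6, is a methylene. The carbonyl group sits on C7 of the second molecule, C3 is a methylene end, and a second vinyl group stands on the far side of the carbonyl. C5-C7 and C6-C3 are the two new bonds, and the product is a six-membered ring with the ethyl and acyl groups on neighbouring carbons. In the same step C1-C9 rises to a double bond, while C6-C1, C9-C5 and C3-C7 each drop to a single bond. The step drawn here, read from left to right, is a Diels-Alder reaction. The transition state of this path is endo, with the ketone carbonyl group s-cis to the reacting C3-C7 double bond.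

From the structures one would expect the ketone to lower the empty orbital of the C3-C7 double bond and the ethyl group to raise the filled orbital of the diene. The forecaster reasoned that this pairing should favour the reaction. It reasoned that the ethyl group on C5 should cost something at the transition state, and it expected a further cost from bringing the trans diene into its reactive form. The forecaster concluded that these effects would partly offset each other. For the overall change, the forecaster reasoned that trading pi bonds for two sigma bonds and closing a six-membered ring should release energy. It expected a penalty from the adjacent acyl and ethyl groups. The forecaster thought that the lost conjugation of the reacting vinyl group would be partly offset by the conjugation of the remaining vinyl group with the ketone.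

One convention applies from here on: unless the sentence names something else, read every energy as electronic energy at ωB97M-V/def2-TZVP on geometries from B3LYP-D3(BJ)/def2-SVP in the gas phase and every barrier as measured from the separated molecules. The calculation finds a 13.9 kcal/mol barrier at ωB97M-V/def2-TZVP//B3LYP-D3(BJ)/def2-SVP in the gas phase, in electronic energy, above the separated molecules for this step. The blind forecast of 18.0 kcal/mol for the barrier in electronic energy above the separated molecules at ωB97M-V/def2-TZVP//B3LYP-D3(BJ)/def2-SVP in the gas phase turned out 4.1 kcal/mol too high. That figure is bare electronic energy, the first of several kinds. Zero-point energy is the vibrational energy that every molecule retains even at absolute zero. With it included, the step has a 15.8 kcal/mol barrier at ωB97M-V/def2-TZVP//B3LYP-D3(BJ)/def2-SVP in the gas phase, in electronic energy with zero-point energy, above the separated molecules. The enthalpy counterpart is a 15.0 kcal/mol barrier at ωB97M-V/def2-TZVP//B3LYP-D3(BJ)/def2-SVP in the gas phase, in enthalpy, above the separated molecules. The harmonic treatment of free energy yields a 28.7 kcal/mol barrier at ωB97M-V/def2-TZVP//B3LYP-D3(BJ)/def2-SVP in the gas phase, in free energy (harmonic, 1 atm), above the separated molecules. Treating the low modes after Grimme turns this into a 29.4 kcal/mol barrier at ωB97M-V/def2-TZVP//B3LYP-D3(BJ)/def2-SVP in the gas phase, in free energy (low modes after Grimme, 1 atm), above the separated molecules. The standard state comes last, with a 27.5 kcal/mol barrier at ωB97M-V/def2-TZVP//B3LYP-D3(BJ)/def2-SVP in the gas phase, in free energy (low modes after Grimme, 1 M), above the separated molecules and, on the harmonic side, a 26.8 kcal/mol barrier at ωB97M-V/def2-TZVP//B3LYP-D3(BJ)/def2-SVP in the gas phase, in free energy (harmonic, 1 M), above the separated molecules.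

All of these count from the separated molecules. The other starting point is the complex of the two partners, a minimum of its own at the reactant end of the path. From that complex the calculation finds a 15.5 kcal/mol barrier at ωB97M-V/def2-TZVP//B3LYP-D3(BJ)/def2-SVP in the gas phase, in electronic energy, above the complex of the two partners. The same zero carries an 18.9 kcal/mol barrier at ωB97M-V/def2-TZVP//B3LYP-D3(BJ)/def2-SVP in the gas phase, in free energy (low modes after Grimme, 1 M), above the complex of the two partners. For the distance between the two zeros, counted from the complex of the two partners the barrier in electronic energy at B3LYP-D3(BJ)/def2-SVP in the gas phase is 3.3 kcal/mol higher than counted from the separated molecules. One caution: in a basis of this size each partner borrows the other's basis functions once the two are close, which lowers the complex and the transition state by a few kcal/mol against the separated molecules (basis-set superposition).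

The step ends with a reaction energy of -36.7 kcal/mol at ωB97M-V/def2-TZVP//B3LYP-D3(BJ)/def2-SVP in the gas phase, in electronic energy, between the minima at the two ends of the path. A second figure is a reaction energy of -33.2 kcal/mol at B3LYP-D3(BJ)/def2-SVP in the gas phase, in electronic energy, between the minima at the two ends of the path. The separated molecules give a reaction energy of -44.7 kcal/mol at ωB97M-V/def2-TZVP//B3LYP-D3(BJ)/def2-SVP in the gas phase, in electronic energy, between the separate, relaxed molecules of the two sides. The blind forecast of -38.0 kcal/mol for the reaction energy in electronic energy between the separate, relaxed molecules of the two sides at ωB97M-V/def2-TZVP//B3LYP-D3(BJ)/def2-SVP in the gas phase turned out 6.7 kcal/mol too high.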